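Question: for the step `c1ccc([C:3]#[N+:9][CH2-:7])cc1.CO[CH:1]=[CH2:5]>>CO[C@H:1]1[CH2:7][N:9]=[C:3](c2ccccc2)[CH2:5]1`, which bonds are made and broken, how high is its barrier, and what does that barrier say for a next step of the same class?

Answer: two bonds have to be made, C3-C5 and C7-C1, and none is broken. The step drawn here, read from left to right, is a 1,3-dipolar cycloaddition of a nitrile ylide to an alkene. The nitrile ylide `c1ccc([C:3]#[N+:9][CH2-:7])cc1` carries the phenyl ring on C3, which is triply bonded to N9; N9 bears the formal positive charge and is singly bonded to C7, a methylene end with the formal negative charge. The alkene `CO[CH:1]=[CH2:5]` has C1, bearing the methoxy group and one hydrogen, doubly bonded to C5, a methylene end. C5-C1 drops to a single bond. New in the product `CO[C@H:1]1[CH2:7][N:9]=[C:3](c2ccccc2)[CH2:5]1` is a five-membered ring of C1, C7, N9, C3 and C5, with no formal charge left: N9 is doubly bonded to C3, which bears the phenyl ring and C5, while C1, a stereocentre as drawn, bears the methoxy group and C7. C5 and C7 are now ring methylene groups.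

Counted from the separated molecules: electronic energies, gas phase, geometries from B3LYP-D3(BJ)/def2-SVP throughout. The barrier of this step: 14.8 kcal/mol at B3LYP/def2-SVP; 8.1 kcal/mol at B3LYP-D3(BJ)/def2-SVP; the move, -6.7 kcal/mol. Among the 105 steps of its class computed alike the median move is -7.1 kcal/mol; between -8.1 kcal/mol and -6.3 kcal/mol lie eight of ten: this step lies inside that span. For a next step of this class computed alike, add the class's median to its barrier at B3LYP/def2-SVP and allow 1.0 kcal/mol either way for the barrier at B3LYP-D3(BJ)/def2-SVP: of the steps counted, eight of ten or more bear that out. With nothing added this step's barriers at B3LYP/def2-SVP and at B3LYP-D3(BJ)/def2-SVP lie 6.7 kcal/mol apart; the class's median added gives a sum of 7.7 kcal/mol, 0.4 kcal/mol away: within the allowance. None of the 105 steps counted is this step.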